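Where along its path does the saddle point of this step lie, and does the step go with its class?

At the reactant end of the path, before any bond has started to change, there are two separate ketenes, and the step reads `CC(C)C=[C:4]=[O:9].O=[C:3]=[CH:7]C(F)(F)F>>CC(C)/C=[C:4]1\[O:9][C:3](=O)[C@H:7]1C(F)(F)F`. The step drawn here, read from left to right, is a [2+2] cycloaddition of two ketenes to a 4-alkylidene beta-lactone (the diketene type).

The ketene `CC(C)C=[C:4]=[O:9]` has its central carbon, C4, double-bonded to O9 on one side and, on the other, to an unlabelled carbon that carries one hydrogen and an isopropyl group. The ketene `O=[C:3]=[CH:7]C(F)(F)F` has its central carbon, C3, double-bonded to an unlabelled oxygen and to C7. C7 carries one hydrogen and a trifluoromethyl group. Each partner thus has one substituent besides hydrogen on its terminal carbon: isopropyl in the one, trifluoromethyl in the other.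

Two bonds form between the partners. C7-C4 forms between the substituted terminal carbon of the trifluoromethyl ketene and the central carbon of the isopropyl ketene. C3-O9 forms between the central carbon of the trifluoromethyl ketene and the oxygen of the isopropyl ketene. No bond breaks outright. C7-C3 drops to a single bond, and C4-O9 drops to a single bond.

The product `CC(C)/C=[C:4]1\[O:9][C:3](=O)[C@H:7]1C(F)(F)F` has a four-membered ring. That ring runs through C4, O9, C3 and C7, and C7 closes it by its bond to C4. C4 keeps its double bond to the carbon bearing the isopropyl group, and this double bond now stands outside the ring as the alkylidene unit. C3 keeps its double bond to the unlabelled oxygen and is now the carbonyl carbon of the lactone, bonded to O9 and C7. O9 is the ring oxygen, single-bonded to C4 and C3. C7 is now a saturated ring carbon, bearing its hydrogen and the trifluoromethyl group, and it is drawn as a stereocentre. The trifluoromethyl group therefore sits directly on a reacting atom, C7, while the isopropyl group sits one atom away from C4, on the alkylidene carbon.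

Energies are electronic, at B3LYP-D3(BJ)/def2-SVP in the gas phase, counted from the complex of the two partners; how far a bond has come means the share made of its change in Wiberg bond order between the path's two ends. 30.3 kcal/mol is the barrier, -23.7 kcal/mol the reaction energy. The saddle point in numbers: C7-C4 1.81 Å (bond order 0.54) and C3-O9 2.29 Å (bond order 0.17). There the two forming bonds have come 36% of their way on the mean; in its class, 251 steps computed alike, the median is 33% and eight of ten lie between 26% and 44%: this step lies inside that span. Cut in two at their median reaction energy, -30.8 kcal/mol, these steps part so: the more downhill half has its saddle points at a median of 28%, the other half at 39%: in this class the bonds have come less far at the saddle points of the more downhill steps; this step is of the less downhill half. Three classes computed alike, in the order of their median reaction energies, each with that median and with the median of how far the bonds have come at its saddle points: a 1,3-dipolar cycloaddition of an azomethine imine to an alkyne, 57 steps: -58.7 kcal/mol, 24%; this step's class, 251 steps: -30.8 kcal/mol, 33%; a 1,5-shift of an acyl group between the two oxygens of an enol ester of a 1,3-dicarbonyl compound, 73 steps: +0.3 kcal/mol, 50%. In 97 of every 100 steps of this step's class the bond that stands in C7-C4's place is further along at the saddle point than the one in C3-O9's, in 0 the other way round; in 3 the two are level or no call can be made; in this step C7-C4 is the further along. A next step of this step's class has 11 points to allow for around the class's median: eight of ten or more of its steps keep within that; less far the more downhill that next step is.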